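Here is the step we are looking at, drawn with its labels: `[H]/N=[C:2](\C/[C:9](N)=[N:3]/[H])[CH:5]=O>>[H]/N=[C:2]1\C[C:9]1(N)[NH:3][CH:5]=O`. Read the groups off the left side with me: C2 carries an imine nitrogen and a formyl group, whose carbon is C5, and C9 carries an amino group and the imine nitrogen N3. What changes in this step is this: a carbon-carbon bond forms, a carbon-nitrogen bond forms, a carbon-carbon bond breaks and a carbon-nitrogen double bond becomes a single bond; the class of this step holds steps that start from one molecule, taken from a public data set and computed anew, that share one pattern of such changes with it. The sorting looks at the changing bonds and at which of them share an atom, at nothing beyond in the molecule; the members hold up to 10 non-hydrogen atoms.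

What kind of molecule is the reactant? It is an open chain in which a methylene carbon joins C2 to C9, so you have an amidine at one end and an imino aldehyde at the other. At the reacting atoms, N3 bears one hydrogen, and C5 bears one hydrogen and a doubly bonded oxygen.

Which bonds change, and between which atoms? Two bonds form and one breaks. C9-C2 forms across the methylene carbon, C5-N3 forms, C2-C5 breaks, and C9-N3 drops to a single bond. At the saddle point the reacting atoms form a ring of four atoms.

What is new in the product? You now have a three-membered carbon ring, made of C2, C9 and the methylene carbon. Outside that ring, C2 bears its imine nitrogen, and C9 bears the amino group and N3. N3, now the nitrogen of a formamide, bears the formyl group and its one hydrogen.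

Geometries from B3LYP-D3(BJ)/def2-SVP; on them electronic energies in the gas phase, barriers from the minimum at the reactant end of the path. This step's barrier is 69.1 kcal/mol at B3LYP/def2-SVP and 69.2 kcal/mol at B3LYP-D3(BJ)/def2-SVP: it moves by +0.1 kcal/mol. Among the 101 steps of its class computed alike the median move is -0.6 kcal/mol; between -1.7 kcal/mol and 0.0 kcal/mol lie eight of ten: this step lies over the upper end of that span. A median move of -0.6 kcal/mol is less than the scatter around it: the allowance counts for more than the median; for a next step of this class computed alike, add the class's median to its barrier at B3LYP/def2-SVP and allow 1.1 kcal/mol either way for the barrier at B3LYP-D3(BJ)/def2-SVP: in the class itself that held for eight of ten or more of the steps. If nothing is added, this step's barrier at B3LYP/def2-SVP is 0.1 kcal/mol off the one at B3LYP-D3(BJ)/def2-SVP; adding the median gives 68.5 kcal/mol and leaves 0.7 kcal/mol: within the allowance; here the barrier at B3LYP/def2-SVP taken as it is lies nearer than the sum; that allowance is the span's longer side from the median: a step can lie beyond the end nearer the median and within the allowance. This step belongs to the 101 steps counted.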